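Put the two alkenes side by side: `C/[CH:8]=[CH:4]/C=O` and `C/[CH:8]=[CH:4]/C#N`. The single difference is the group on C4. It is formyl in one member and cyano in the other. The partner `[CH2-:7]/[N+:1](C)=[CH:3]\C#N` is the same in both, and C8 carries a methyl group in both.

Where does the varied group sit relative to the reacting atoms? You can read that off the drawing. C3-C4 forms, C7-C8 forms, and C4-C8 and N1-C3 each drop to a single bond. The group stands directly on an atom that gains a bond.

That leaves three questions for you. What does swapping formyl for cyano do to the barrier? What happens at C3-C4, the new bond on the atom carrying the group? And what about C7-C8, the new bond one atom away?

Take the barrier. The level is ωB97M-V/def2-TZVP//B3LYP-D3(BJ)/def2-SVP in the gas phase and the energies are given in electronic energy, unless something else is named; a barrier is counted from the separated molecules. With that convention in place, going from the formyl member to the cyano member raises the barrier in electronic energy above the separated molecules at ωB97M-V/def2-TZVP//B3LYP-D3(BJ)/def2-SVP in the gas phase by 1.6 kcal/mol, from 3.6 kcal/mol to 5.2 kcal/mol.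

Now look inside the transition states. By bond order is meant the Wiberg bond order in the IAO basis, at B3LYP-D3(BJ)/def2-SVP. Where along the path do they stand? The transition state is early in both members.

Start at the atom that carries the group. In the optimised structures, C3-C4 at the transition state of the formyl member, 2.66 Å, is shorter than that bond at the transition state of the cyano member, 2.75 Å. Then comes C7-C8, and here the two members are about the same in the C7-C8 distance, the mean share of their change in bond order that the two forming bonds have made and the synchronicity, all at the transition state. You can also set the two new bonds against each other within each member. C7-C8 at the transition state of the formyl member, 2.24 Å, is shorter than C3-C4, 2.66 Å, and C7-C8 at the transition state of the cyano member, 2.24 Å, is shorter than C3-C4, 2.75 Å.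

Where does each step end? The reaction energy in electronic energy between the separate, relaxed molecules of the two sides at ωB97M-V/def2-TZVP//B3LYP-D3(BJ)/def2-SVP in the gas phase for the cyano member, -59.3 kcal/mol, is lower than that for the formyl member, -57.8 kcal/mol.

Back to the barriers for a moment: the barrier in electronic energy above the separated molecules at B3LYP-D3(BJ)/def2-SVP in the gas phase for the formyl member, -0.5 kcal/mol, is lower than that for the cyano member, 0.6 kcal/mol.

And the C3-C4 distance at the transition state, how does it stand beside the barrier?

In this pair the lower barrier in electronic energy above the separated molecules at ωB97M-V/def2-TZVP//B3LYP-D3(BJ)/def2-SVP in the gas phase goes with the shorter C3-C4 distance at the transition state. The members are compared by their exo transition states, and the endo ones are left out.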